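First thought on seeing the two structures: which atoms can reach which? The reaction as drawn is `CC(C)/[C:3](C)=[S+:2]/[O-:9].COC(=O)[CH:7]=[CH2:4]>>COC(=O)[C@@H:7]1[O:9][S:2][C@@:3](C)(C(C)C)[CH2:4]1`. As drawn, from left to right, this step is a 1,3-dipolar cycloaddition of a sulfine (a thiocarbonyl oxide) to an alkene. Partner A is `C/[C:3](=[S+:2]\[O-:9])C(C)C`, which bears S2, C3 and O9, and partner B is `[CH2:4]=[CH:7]C(=O)OC`, which bears C4 and C7.

What does the drawing fix before any number is known? C3 carries a methyl and an isopropyl group and is double-bonded to S2, which bears O9. S2 has a formal positive charge and O9 a formal negative one. C7 carries the ester group, and C4 is the methylene end of the alkene. In the product C3 is joined to C4 and O9 to C7, so a ring of five atoms closes: C3, C4, C7, O9 and S2. Two bonds form, C3-C4 and O9-C7. The drawing gives neither a length nor an energy, and those are what a forecast has to commit to.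

What should the saddle point look like, with only this drawing in hand? The forecaster reasoned that C3 would be the nucleophilic end of the dipole. It reasoned that C4 would be the electrophilic end of the alkene, with the ester group pulling electron density off that carbon. From this one would expect C3-C4 to be the shorter of the two forming bonds at the transition state, and O9-C7 should be the longer one. The forecaster expected the methyl and isopropyl groups on C3 to get in the way of the alkene. That should keep C3-C4 from becoming too short at the saddle point, and it should raise the barrier somewhat. The forecaster reasoned that two molecules becoming one would add an entropic penalty to the electronic barrier. The forecaster pictured long forming bonds, an alkene only partly pyramidalized and a sulfine with part of its planarity left. It concluded that the transition state would be central.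

Three things now need checking: the lengths, how far the bonds have come, and the height of the climb. Is there a true saddle point to speak of? The optimised structure has a single imaginary frequency of 398i cm-1, and the path runs in one stage. What moves in that mode? C3-C4 makes up 60% of the stretching of the two forming bonds in the imaginary mode, and O9-C7 makes up 40% of the stretching of the two forming bonds in the imaginary mode.

Each forming bond needs a yardstick: its length in the finished ring beside its length at the saddle point. For the bond at the sulfine carbon the calculation has C3-C4 measuring 1.55 Å at the product end of the path and C3-C4 measuring 2.12 Å at the transition state. The forecast of 2.15 Å for C3-C4 came out 0.03 Å too long, which counts as a hit. Then the oxygen side: the structures give O9-C7 measuring 1.43 Å at the product end of the path and O9-C7 measuring 2.21 Å at the transition state. On this distance, the forecast of 2.45 Å for O9-C7 came out 0.24 Å too long.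

Lengths leave a further question: how much of each bond exists at that point? The bond orders are of Wiberg's kind, in the IAO basis and the charges are IAO charges, at B3LYP-D3(BJ)/def2-SVP. The two new links show C3-C4 with a bond order of 0.45 at the transition state and O9-C7 with a bond order of 0.31. Inside the partners, the same point has C3-S2 with a bond order of 1.21, C4-C7 with a bond order of 1.46 and S2-O9 with a bond order of 1.15. How far is that along the whole change? C3-C4 stands at 46% of its change in bond order, and O9-C7 stands at 32% of its change in bond order. On average the two forming bonds stand at 39% of their change in bond order, beside a synchronicity of 0.82 at the transition state. The blind forecast that the transition state would be central does not hold: this is an early transition state.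

Does charge pass between the partners on the way up? The split is a net charge of -0.01 e on partner A at the transition state and a net charge of 0.01 e on partner B at the transition state.

Now the energy. Barriers are counted from the separated molecules; unless something else is named they are given in free energy (harmonic, 1 M), in the gas phase, at ωB97M-V/def2-TZVP//B3LYP-D3(BJ)/def2-SVP. This step's numbers are for its exo transition state. Where do the frontier orbitals lie? Partner A offers the HOMO of partner A at -6.3 eV at B3LYP-D3(BJ)/def2-SVP and the LUMO of partner A at -1.7 eV at B3LYP-D3(BJ)/def2-SVP. Partner B offers the HOMO of partner B at -7.6 eV at B3LYP-D3(BJ)/def2-SVP and the LUMO of partner B at -1.4 eV at B3LYP-D3(BJ)/def2-SVP. Which pairing faces the narrower gap? The gap from the HOMO of partner A to the LUMO of partner B at B3LYP-D3(BJ)/def2-SVP, 4.9 eV, is smaller than the gap from the HOMO of partner B to the LUMO of partner A at B3LYP-D3(BJ)/def2-SVP, 5.9 eV.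

What does the climb cost in electronic energy, and what pays for it? The 20.9 kcal/mol of electronic energy to distort partner A, the 8.3 kcal/mol of electronic energy to distort partner B and the electronic interaction energy of -18.8 kcal/mol between them add up to the barrier of 10.4 kcal/mol in electronic energy above the separated molecules at B3LYP-D3(BJ)/def2-SVP in the gas phase.

How does the step end? It carries a -11.3 kcal/mol reaction energy in free energy (harmonic, 1 M) between the separate, relaxed molecules of the two sides at ωB97M-V/def2-TZVP//B3LYP-D3(BJ)/def2-SVP in the gas phase.

And how high is the free-energy barrier itself? The calculation gives a barrier of 36.3 kcal/mol in free energy (harmonic, 1 M) above the separated molecules at ωB97M-V/def2-TZVP//B3LYP-D3(BJ)/def2-SVP in the gas phase. The blind forecast of 28.0 kcal/mol for the barrier in free energy (harmonic, 1 M) above the separated molecules at ωB97M-V/def2-TZVP//B3LYP-D3(BJ)/def2-SVP in the gas phase came out 8.3 kcal/mol too low.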